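Student: How close can someone get to this methyl transfer from the drawn structures alone, and how high does the barrier come out?

Let us begin with what the forecaster could see. It had the two reactants, `N=[C:2]=[NH:6]` and `CC(C)[CH:9]([OH:4])[CH3:5]`, the two products, `[H]/N=[C:2](\[NH2:6])[CH3:5]` and `CC(C)[CH:9]=[O:4]`, and the list of bonds that change. It had no number of the calculation at all.

Read the structures yourself. In the alcohol, C9 carries the hydroxyl oxygen O4, the methyl carbon C5 and an isopropyl group, and H4 sits on O4. In the other reactant, C2 stands between two nitrogen atoms, one of them N6. Comparing reactants and products, C5-C2 forms and N6-H4 forms, while C9-C5 breaks and O4-H4 breaks. The reacting atoms C2, N6, H4, O4, C9 and C5 make up a ring of six atoms at the transition state.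

Now the reasoning toward the guesses. The forecaster reasoned that handing a plain methyl group from one carbon to another should be intrinsically costly. It pictured C5 as close to five-coordinate, with two long partial bonds. The forecaster argued that C5 would have neither a pi system nor a lone pair to help bridge the two carbons. It therefore expected a barrier above that of ordinary ene reactions. For the geometry, the forecaster expected both carbon-carbon contacts of C5 to be stretched, with the forming one expected to be somewhat the longer of the two. The forecaster judged that both bonds would be about equally removed from their bonded lengths, and it concluded that the transition state should be central.

The energies are electronic energies at B3LYP-D3/TZVP in the gas phase, each side as the set optimised it, each molecule on its own: the energies and the saddle point come from the RGD1 data set, which assigned the saddle point to this reaction with a trained classifier and reports no path followed from it at a DFT level. Ours are the bond orders (Wiberg, IAO basis) and the IAO charges, at B3LYP-D3(BJ)/def2-SVP on the set's geometries.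

Take the geometry of the saddle point before any energy. The forming carbon-carbon contact appears with C5-C2 measuring 1.97 Å at the transition state. On that distance, the forecast of 2.20 Å for C5-C2 was 0.23 Å too long. The breaking partner on the other side of the methyl carbon shows C9-C5 measuring 2.03 Å. The forecast of 2.10 Å for C9-C5 was 0.07 Å too long, which counts as a hit. The guess that the forming contact would be the longer one did not hold: C5-C2 is slightly shorter than C9-C5. The hydrogen between oxygen and nitrogen is found with O4-H4 measuring 1.07 Å and N6-H4 measuring 1.46 Å.

Lengths are one measure, bond orders another. Around the methyl carbon the calculation finds a bond order of 0.47 for C5-C2 and a bond order of 0.50 for C9-C5. Expressed as shares of change, C5-C2 has made 47% of its change in bond order, and C9-C5 has made 50% of its change in bond order. For the two bonds to H4, O4-H4 has made 35% of its change in bond order, and N6-H4 has made 33% of its change in bond order. Setting the two breaking bonds side by side, at the transition state, C9-C5 is further along than O4-H4. Over the whole ring, on average the four forming and breaking bonds stand at 41% of their change in bond order at the transition state. As to where that places the saddle point, the blind forecast that the transition state would be central holds: this is a central transition state.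

That leaves the energies you asked about. Between the two sides stands a -9.9 kcal/mol reaction energy. For the way back, the computed value is a reverse barrier of 81.7 kcal/mol above the separate products. In the forward direction the saddle point means a 71.8 kcal/mol barrier above the separate reactants. Concerning that height, the blind forecast of 65.0 kcal/mol for the barrier was 6.8 kcal/mol too low.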